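I begin at the drawing. `[O:7]=[C:8]([c:2]1[o:6]c2c(cc(cc2)OC)c1)[N:4]([CH3:1])[c:5]1[cH:3]cc(OC)nc1` I start at the methoxy group on the benzene part of the benzofuran. I walk round to the ring oxygen O6, then on to C2 in the furan part. C2 carries the carbonyl carbon C8, and C8 holds O7. C8 is bonded to N4. N4 carries the methyl C1 and, through C5, the pyridine ring, which has its own methoxy group opposite C5. C8-N4 is my moving part. The step is a turn around the carbon-nitrogen bond of an N-aryl amide. Every bond stays in place through the step. Structures and energies were produced by OrbMol v2, a neural network potential. I set the blind forecast down before any figure.

The forecaster began with the axis, a partial double bond whose turning breaks the overlap between the nitrogen lone pair and the carbonyl. That overlap looked weakened already, with the lone pair leaking into the pyridine ring and the benzofuran feeding electron density into the carbonyl carbon, so the barrier was placed below that of a simple dialkyl amide. For the two ends, the forecaster recalled that anilides bearing a methyl on nitrogen tend to put the methyl beside the oxygen and the aryl ring facing the acyl ring. The twisted aryl then escaped repulsion between its pi cloud and the oxygen lone pairs, and the rings could stack edge to face, so the end state was judged the lower one. The forecaster also weighed the electron-poor pyridine ring, which softened the repulsion at the start a little, and the flat benzofuran with O6, which cost the aryl little in the end state. At the saddle the forecaster pictured the nitrogen pyramidalising and losing its conjugation with the carbonyl, with C8-N4 stretching toward a single-bond value.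

Now I turn to what came out, and I lay each figure beside the forecast. C5 and C1 trade places: C5 is on the side of O7 in the starting form, C1 in the final form. Counting starts at the starting form, in gas-phase electronic energy. I read a climb of 8.9 kcal/mol to the saddle point. The path started from a single initial conformer. The forecast of 12.0 kcal/mol for the barrier came out 3.1 kcal/mol too high. I also read 12.5 kcal/mol for the reverse step. Counted from the start, the final form is 3.6 kcal/mol lower. On end minus start the forecaster named -2.0 kcal/mol, which is 1.6 kcal/mol too high.

I go on to the geometry. C8-N4 passes from 1.37 Å through 1.45 Å at the top of the barrier to 1.37 Å. The guess for the axis at the saddle point, 1.44 Å, was 0.01 Å too short. The angle sum at N4 goes from 360° in the starting form to about 340° at the top of the barrier and to 359° in the final form. The torsion angle O7-C8-N4-C1 reads 65° at the top of the barrier, against about 165° in the starting form and about 0° in the final form. The torsion angle O7-C8-N4-C5 moves from about -5° in the starting form to -68° at the top of the barrier and to about -165° in the final form. At the top of the barrier both groups on N4 lean toward O7, one on each face of the carbonyl plane.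

I walk outward along both arms. The group joined through C2-C8 turns as well. In the starting form the twist about C2-C8 (zero when flat) is about 30°, at the top of the barrier about 0°, in the final form about 20°. C8-C2 is 1.46 Å at the top of the barrier, against 1.49 Å in the starting form and 1.49 Å in the final form. The group joined through N4-C5 turns as well. In the starting form the tilt about N4-C5, counted from flat, is about 90°, at the top of the barrier about 50°, in the final form about 60°.

I mark one limit. Just one of the two paths over the top was calculated. I end with the origin of these figures. The potential was fitted to ωB97M-V/def2-TZVPD.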